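`[H]/N=[C:4](/N)[O:1]N.C[CH:3]=[CH2:5]`

C3-C4, C5-O1, C4-O1: which of these bonds must be made and which broken? Read them off the labels in `[H]/N=[C:4](/N)[O:1]N.C[CH:3]=[CH2:5]>>[H]/N=[C:4](/N)[C@@H:3](C)[CH2:5][O:1]N`. What changes in this step is this: a carbon-carbon bond forms, a carbon-oxygen bond forms, a carbon-oxygen bond breaks and a carbon-carbon double bond becomes a single bond; the class of this step holds steps that start from two molecules, taken from a public data set and computed anew, that share one pattern of such changes with it. For the class it counts which bonds change and which of them share an atom, nothing else in the molecules; no member has more than 10 non-hydrogen atoms.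

What do you have on the left? Take `[H]/N=[C:4](/N)[O:1]N` to start with. Its carbon C4 carries three heteroatoms: an imine nitrogen through a double bond, an amino nitrogen through a single bond, and O1. O1 in turn carries a second amino group, through a nitrogen-oxygen bond. The partner, `C[CH:3]=[CH2:5]`, is propene: C3 bears the methyl group and one hydrogen, and C5 is the methylene end of the double bond. Where does each reacting atom find its new neighbour? C4 is joined to C3 in the new bond C3-C4, and O1 is joined to C5 in the new bond C5-O1. C4-O1 breaks, and C3-C5 drops to a single bond. What do you find at the saddle point? There the reacting atoms C3, C4, O1 and C5 form a ring of four atoms. And what is new in the product, `[H]/N=[C:4](/N)[C@@H:3](C)[CH2:5][O:1]N`? C4 now bears C3 where it bore O1. C3 is a stereocentre, with its hydrogen, its methyl group, C4 and C5 around it, and C5 is a methylene group between C3 and O1.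

Counted from the separated molecules: electronic energies, gas phase, geometries from B3LYP-D3(BJ)/def2-SVP throughout. From B3LYP-D3(BJ)/def2-SVP to ωB97M-V/def2-TZVP this step's barrier goes from 59.2 kcal/mol to 66.3 kcal/mol: by +7.1 kcal/mol. Among the 179 steps of its class computed alike the median move is +5.3 kcal/mol; between +2.7 kcal/mol and +9.2 kcal/mol lie eight of ten: this step lies inside that span. With the median of the class added, the barrier at B3LYP-D3(BJ)/def2-SVP met the one at ωB97M-V/def2-TZVP within 3.9 kcal/mol in eight of ten or more of the counted steps; the same sum and allowance serve for a next step computed alike. With nothing added this step's barriers at B3LYP-D3(BJ)/def2-SVP and at ωB97M-V/def2-TZVP lie 7.1 kcal/mol apart; adding the median gives 64.5 kcal/mol and leaves 1.8 kcal/mol: within the allowance. This step is one of the 179 steps counted.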